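`COC(=O)[CH:9]=[N+:8]=[N-:6].Clc1cccc(C[C:7]#[CH:1])c1`

Let us take this slowly, at the board. On the left we have two molecules. C9 carries one hydrogen and a methyl ester group, and it is bonded to N8, which is bonded in turn to N6 at the end of the chain. In the other molecule, C1 is the carbon at the end of the triple bond and bears a hydrogen; its neighbour C7 bears a methylene group, and that methylene links to a benzene ring with a chlorine atom on it. We write the whole change out: `COC(=O)[CH:9]=[N+:8]=[N-:6].Clc1cccc(C[C:7]#[CH:1])c1>>COC(=O)[C@@H:9]1[N:8]=[N:6][CH:1]=[C:7]1Cc1cccc(Cl)c1`. As drawn, from left to right, this step is a 1,3-dipolar cycloaddition of a diazo compound to an alkyne.

Now we read the drawing atom by atom. Two bonds form, C9-C7 and N6-C1. C9 meets C7, the carbon with the methylene group, and N6 meets C1, the carbon with the hydrogen. That closes a ring of five atoms: C9, N8, N6, C1 and C7, in that order around the ring. The ester group stays on C9, which ends up between N8 and C7. On the drawing, C9-N8 drops to a single bond, and C7-C1 goes from a triple to a double bond. All of this we get from the structures alone. What they leave open is how the path runs between its two ends, so we turn to the calculation.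

Two conventions go on the board for that. Here the level is B3LYP-D3(BJ)/def2-SVP in the gas phase, energies are told in electronic energy and a barrier is measured from the complex of the two partners, save where something else is named. For the bonds, the bond orders are of Wiberg's kind, in the IAO basis.

Where on the path does the transition state lie? 35% of the stretch of the path in which the bonds change lies before the transition state. We put our finger on C9-C7 and N6-C1: once 35% of the stretch of the path in which the bonds change lies behind, the electronic energy at B3LYP-D3(BJ)/def2-SVP in the gas phase has come to 23.9 kcal/mol above the complex of the two partners; C9-C7 measures 2.26 Å (bond order 0.30), N6-C1 measures 2.19 Å (0.32).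

How high does this transition state stand? The climb comes out as a barrier of 23.9 kcal/mol above the complex of the two partners, in electronic energy at B3LYP-D3(BJ)/def2-SVP in the gas phase. Beside it we write a barrier of 26.5 kcal/mol above the complex of the two partners, in electronic energy at ωB97M-V/def2-TZVP//B3LYP-D3(BJ)/def2-SVP in the gas phase.

Is this transition state early or late? Early or late is judged here by the bond orders: on average the two forming bonds have come 29% of their way at the transition state (early under 40%, late over 60%), which makes it early; the place on the way, in per cent of the stretch, is a second measure. Along the path the bonds change in one stage.

Then we come back to C9-C7 and N6-C1 and read them again: once 75% of the stretch of the path in which the bonds change lies behind, the electronic energy at B3LYP-D3(BJ)/def2-SVP in the gas phase has come to 4.2 kcal/mol below the complex of the two partners; C9-C7 measures 1.78 Å (bond order 0.82), N6-C1 measures 1.81 Å (0.81). The path goes on beyond the point at 75% of that stretch: the energy there is still 32.5 kcal/mol above the minimum at the product end of the path. The calculation gives a -36.7 kcal/mol reaction energy between the minima at the two ends of the path, in electronic energy at B3LYP-D3(BJ)/def2-SVP in the gas phase.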